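Let us start with what the forecaster could see, and what it could not. It had the structures, the bonds that change, the level, the medium and the question; it had no number from the calculation.

We put the step on the board: `[CH:1]#[N+:3][S-:8].O=C(OCc1ccccc1)[CH:9]=[CH2:6]>>O=C(OCc1ccccc1)[C@@H:9]1[CH:1]=[N:3][S:8][CH2:6]1`. The step drawn here, read from left to right, is a 1,3-dipolar cycloaddition of a nitrile sulfide to an alkene. Partner A is `[CH:1]#[N+:3][S-:8]`, which bears C1, N3 and S8, and partner B is `[CH2:6]=[CH:9]C(=O)OCc1ccccc1`, which bears C6 and C9.

Let us read the drawing slowly. Partner A is a chain of three heavy atoms, with C1 carrying a hydrogen at one end, N3 in the middle with a formal plus charge, and S8 at the other end with a formal minus charge. Partner B carries its benzyl ester group on C9, and C6 is its methylene end. C1-C9 and S8-C6 form in this step. C9-C6 drops to a single bond. C1-N3 is drawn triple on the left and double on the right. The product is a five-membered ring that bears the ester group.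

Now the forecaster's train of thought. The forecaster reasoned that the ester group on C9 lowered the empty orbital of the alkene. It reasoned that partner A would act as the electron-rich partner. The forecaster judged the soft sulfur S8 to be the most nucleophilic end of partner A. It expected the empty orbital of partner B to be largest at C6. The forecaster reasoned that such a pairing should give an early, reactant-like saddle point. It thought that both forming bonds should still be long there, and that sulfur bonds were long by nature. It assumed partner A to be a reactive dipole and partner B a good match for it, and it reasoned that joining two molecules should still cost entropy. The forecaster inferred one figure for the climb above the complex and one length for each forming bond. The forecaster concluded that long forming bonds and little pyramidalization should mark the transition state as early.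

Now we let the calculation speak, starting with the geometry. The transition state is s-trans, with the oxygen of the carbonyl group on C9 on the side of its bond to C9 away from the double bond C9-C6. On the carbon side, the optimised structure has C1-C9 measuring 2.27 Å at the transition state. The forecast of 2.35 Å for C1-C9 came out 0.08 Å too long, which counts as a hit. For scale, the path ends with C1-C9 measuring 1.53 Å at the product end of the path.

We move over to the sulfur side, where the saddle point has S8-C6 measuring 2.63 Å at the transition state. The forecast of 2.45 Å for S8-C6 came out 0.18 Å too short. The path then delivers S8-C6 measuring 1.86 Å at the product end of the path.

How far have the bonds come? The charges are IAO charges and the bond orders are of Wiberg's kind, in the IAO basis, at B3LYP-D3(BJ)/def2-SVP. The new bonds show a C1-C9 bond order of 0.26 at the transition state and an S8-C6 bond order of 0.33. The old multiple bonds stand at a C1-N3 bond order of 2.26 and a C9-C6 bond order of 1.58. C1-C9 has covered 27% of the way to its product bond order, and S8-C6 has covered 33% of the way to its product bond order. On average the two forming bonds stand at 30% of their change in bond order. Along the path the bonds change in one stage. What, then, is the look of this saddle point? The blind forecast that the transition state would be early holds: this is an early transition state.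

Now the energies. What follows is free energy (harmonic, 1 M) at ωB97M-V/def2-TZVP on geometries from B3LYP-D3(BJ)/def2-SVP in the gas phase wherever nothing else is named, with each barrier counted from the complex of the two partners. Reshaping the partners has its price, and the calculation charges 14.4 kcal/mol of electronic energy to distort partner A into its transition-state shape at B3LYP-D3(BJ)/def2-SVP in the gas phase. The bill for partner B is 6.3 kcal/mol of electronic energy to distort partner B into its transition-state shape at B3LYP-D3(BJ)/def2-SVP in the gas phase. The contact between them brings an electronic interaction energy of -22.0 kcal/mol between the two distorted partners at the transition state at B3LYP-D3(BJ)/def2-SVP in the gas phase. Over the whole step we have a reaction energy in free energy (harmonic, 1 M) between the minima at the two ends of the path at ωB97M-V/def2-TZVP//B3LYP-D3(BJ)/def2-SVP in the gas phase that comes to -37.2 kcal/mol.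

And the height of the saddle point? Here the calculation has a 13.7 kcal/mol barrier in free energy (harmonic, 1 M) above the complex of the two partners at ωB97M-V/def2-TZVP//B3LYP-D3(BJ)/def2-SVP in the gas phase. The blind forecast of 16.0 kcal/mol for the barrier in free energy (harmonic, 1 M) above the complex of the two partners at ωB97M-V/def2-TZVP//B3LYP-D3(BJ)/def2-SVP in the gas phase came out 2.3 kcal/mol too high.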